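Two bonds are at stake in `c1(F)cc(CC)[c:3]([O-:8])c(C(=O)NC[C@H]2N(CC)CCC2)c1OC.C[CH2:7][Br:9]>>[c:3]1([O:8][CH2:7]C)c(c(OC)c(F)cc1CC)C(NC[C@@H]1CCCN1CC)=O.[Br-:9]`: O8-C7 forms and C7-Br9 breaks. O8 sits on C3 and carries the negative charge of the substrate. C7 is the methylene carbon of the bromoethane, bonded to Br9. In the products O8 is bonded to C7, and Br9 stands alone as bromide. The other ring substituents, the ethyl group, fluorine, the methoxy group and the amide side chain, are drawn the same on both sides.

The change drawn is a halide displacement at carbon by an aryloxide.

How high is the barrier of this step? And is that height one number or several?

A height needs a convention, and values are gas-phase electronic energy, measured from the separated molecules, if nothing else is said. Both energies and geometries were obtained with the neural network potential OrbMol v2. This step has a barrier that comes to 7.1 kcal/mol above the isolated molecules, in electronic energy. The barrier belongs to one starting conformer.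

What does the kind of energy do to this figure? The treatment of low modes after Grimme gives each vibration an entropy between that of a harmonic oscillator and that of a free rotor, and the softer the vibration, the closer to the rotor, while zero-point energy and enthalpy stay harmonic. The barrier from the separate molecules climbs by 12.8 kcal/mol when free energy (low modes after Grimme, 298 K, 1 atm) is used instead of electronic energy. With that treatment this step has a barrier that comes to 19.9 kcal/mol above the separated molecules, in free energy.

From where is the barrier counted? Two partners offer two zeros: the molecules apart, and the pair that they form. What does the pair give, in electronic energy once more? The calculation finds a barrier that comes to 19.0 kcal/mol above the partners' complex, in electronic energy. The electronic barrier is 11.9 kcal/mol higher from the complex of both partners than from the separated molecules. In free energy the same saddle point has a barrier that comes to 18.7 kcal/mol above the two partners' complex, in free energy. The potential was built to copy ωB97M-V in def2-TZVPD.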